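`C1CC1[N+:9](=[CH2:6])[O-:4].FC(F)(F)OC[C:1]#[CH:3]>>FC(F)(F)OC[C:1]1=[CH:3][O:4][N:9](C2CC2)[CH2:6]1`

`C1CC1[N+:9](=[CH2:6])[O-:4].FC(F)(F)C[C:1]#[CH:3]>>FC(F)(F)C[C:1]1=[CH:3][O:4][N:9](C2CC2)[CH2:6]1`

One class holds both reactions shown: taken from left to right as drawn, either one is a 1,3-dipolar cycloaddition of a nitrone to an alkyne.

Both reactions have the same nitrone on the left-hand side: N9 carries a cyclopropyl ring, a double bond to the methylene carbon C6 and a single bond to O4, with a positive formal charge on N9 and a negative one on O4. Its partner in each reaction is an alkyne with a triple bond between C1 and the terminal carbon C3. The right-hand side of each reaction is one molecule, holding a five-membered ring of C1, C3, O4, N9 and C6. Two new bonds stand there, C6-C1 and O4-C3, and neither is present on the left-hand side. C6-N9 drops to a single bond, C1-C3 is a double bond on the right-hand side, and the formal charges on N9 and O4 are gone. The changed group belongs to the alkyne: the trifluoromethoxy member has a trifluoromethoxy group, bound through its oxygen, and the trifluoromethyl member has a trifluoromethyl group, bound through its carbon. On both sides of each member, this group stands on a methylene carbon attached to C1, one atom away from C1 itself; on the right-hand side C1 is a ring atom.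

What is compared throughout is the electronic reaction energy at B3LYP-D3(BJ)/def2-SVP; either member's reaction energy is a difference between the separate, relaxed molecules of the two sides: right-hand side less left-hand side; a difference of 1.0 kcal/mol or less is too close to call; above that, the lower reaction energy is the more negative or less positive one; structures are not part of the comparison: reactants and products are the gas-phase ones in both media. In the gas phase the trifluoromethoxy member shows a reaction energy of -53.8 kcal/mol, the trifluoromethyl member one of -51.7 kcal/mol, so that the trifluoromethoxy member lies 2.1 kcal/mol lower. In a conductor-like polarizable continuum model of toluene, -51.5 kcal/mol is computed as the reaction energy of the trifluoromethoxy member, -49.4 kcal/mol as that of the trifluoromethyl member, so that the trifluoromethoxy member lies 2.1 kcal/mol lower. Subtracting the trifluoromethoxy member's reaction energy from the trifluoromethyl member's gives the energy of a formal exchange: the trifluoromethyl member's reaction forwards, the trifluoromethoxy member's backwards. As the medium changes, the trifluoromethoxy member's reaction energy shifts by +2.3 kcal/mol, the trifluoromethyl member's by +2.3 kcal/mol; the difference is +2.1 kcal/mol both times: unchanged to the tenth. Within the class (482 counted pairs from 461 reactions), this change of medium shifts a reaction energy by 2.9 kcal/mol and the difference within a pair by 0.2 kcal/mol, median sizes; in eight pairs out of ten the difference changes by at most 0.5 kcal/mol; for the 315 pairs that can be ranked in the gas phase, the ranking in the conductor-like model of toluene is the same in 299, reversed in none and too close to call in 16; this pair is one of the pairs counted for the class. Looking ahead to the next pair of this class, take the difference as it stands in the gas phase and use that value in the conductor-like model of toluene: eight pairs out of ten stay within 0.5 kcal/mol; of the 315 ranked pairs the ranking survives in 299; single reaction energies are shifted at least twice as much, 2.9 kcal/mol against 0.2 kcal/mol in the median; what is measured is the change of medium, not the error of the continuum model. In this pair the difference is the same to the tenth at both settings, within the rule's 0.5 kcal/mol; the ranking is the same both times: the trifluoromethoxy member lies lower in the gas phase and in the conductor-like model of toluene.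

How often such an estimate holds was counted on some computed cases of the class; for further cases it may hold less often.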